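What sits at the reacting atoms? In `[CH:8]#[N+:5][O-:6]` a single hydrogen sits on C8, and C8 is triple-bonded to N5, which in turn bears O6; the formal plus charge stands on N5 and the formal minus charge on O6. In `c1coc([CH:2]=[S:1])n1` C2 carries a hydrogen and an oxazole ring, attached through the ring carbon that lies between the ring oxygen and the ring nitrogen, and C2 is double-bonded to S1.

What do the two molecules become? They become one molecule, `c1coc([C@@H:2]2[O:6][N:5]=[CH:8][S:1]2)n1`.

The step drawn here, read from left to right, is a 1,3-dipolar cycloaddition of a nitrile oxide to a thiocarbonyl group.

Which bonds are new, and which are gone? Two bonds form: C8-S1 and O6-C2. None is gone outright. S1-C2 drops to a single bond, and C8-N5, triple in the nitrile oxide, is drawn double in the product.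

What stands at these atoms on the product side? C2, O6, N5, C8 and S1 make up a five-membered ring, with the oxazole ring attached to it at C2. C2 bears four different groups, namely hydrogen, O6, S1 and the oxazole ring, and is drawn as a stereocentre. The product carries no formal charges.

All energies are electronic energies in the gas phase; only the level of the energy changes: the geometries are those of B3LYP-D3(BJ)/def2-SVP; a reaction energy is the difference between the separate, relaxed molecules of the two sides.

This step's reaction energy reads -35.4 kcal/mol at B3LYP-D3(BJ)/def2-SVP and -34.0 kcal/mol at B3LYP-D3(BJ)/def2-TZVP; the shift is +1.4 kcal/mol.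

Among the 71 steps counted for this class, shifts run from +1.0 kcal/mol to +3.2 kcal/mol in eight cases of ten, with a median of +2.3 kcal/mol; this step, one of those counted, lies inside that span.

For a further step in this class, add 2.3 kcal/mol to its reaction energy at B3LYP-D3(BJ)/def2-SVP to estimate the one at B3LYP-D3(BJ)/def2-TZVP, give or take 1.3 kcal/mol, as far as that span reaches from the median; it is the shift's spread that the margin measures: how near either level comes to the true value is another matter.

This step by the rule: -35.4 kcal/mol plus 2.3 kcal/mol comes to -33.1 kcal/mol; the value computed at B3LYP-D3(BJ)/def2-TZVP is -34.0 kcal/mol; 0.9 kcal/mol apart, inside the margin. With the geometries unchanged, a better level, ωB97M-V/def2-TZVP, gives this step a reaction energy of -44.5 kcal/mol.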